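Shown `C1CC[S:1]CC1.C/C=C/[CH2:4][Br:2]>>C/C=C/[CH2:4][S+:1]1CCCCC1.[Br-:2]`, the forecaster pictured S1 attacking the methylene carbon C4 from the side opposite Br2. It reasoned that C4-Br2 would break in that same motion and release bromide. The step drawn here, read from left to right, is a bimolecular alkylation of a sulfide by an alkyl halide to a sulfonium salt. Partner A is `C1CC[S:1]CC1`, which bears S1, and partner B is `C/C=C/[CH2:4][Br:2]`, which bears Br2 and C4.

The drawing shows S1 in a six-membered ring, bonded to two ring carbons. C4 carries Br2 and is joined to a carbon of the carbon-carbon double bond, and the methyl group stands at the far end of that double bond. S1-C4 forms and C4-Br2 breaks.

What can be reasoned from that alone? The forecaster reasoned that the double bond next to C4 would lower the barrier below that of a simple primary alkyl bromide. It argued that the methyl group should add no cost at that distance. The forecaster thought that a large, soft sulfur should suit a soft carbon. It assumed that the ring would tie back the groups on S1 and leave the approach to C4 open. Bromide was expected to be a good leaving group. From these points the forecaster guessed one figure for the barrier. For the geometry, the forecaster assumed that each of the two partial bonds would stretch by the same amount beyond its resting length. It judged that the transition state would be central.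

What, then, has to be known? The height of the climb, the two lengths at the saddle point, and how far each bond has come.

Ahead of any height, which frontier orbitals face each other? The calculation sets the HOMO of partner A at -6.1 eV at B3LYP-D3(BJ)/ma-def2-SVP (with p functions on hydrogen) against the LUMO of partner B at -1.3 eV at B3LYP-D3(BJ)/ma-def2-SVP (with p functions on hydrogen). The gap from the HOMO of partner A to the LUMO of partner B at B3LYP-D3(BJ)/ma-def2-SVP (with p functions on hydrogen), 4.9 eV, is smaller than the gap from the HOMO of partner B to the LUMO of partner A at B3LYP-D3(BJ)/ma-def2-SVP (with p functions on hydrogen), 7.4 eV.

Now the climb itself, and for that a convention has to be fixed. What follows is electronic energy at ωB97M-V/def2-TZVP on geometries from B3LYP-D3(BJ)/ma-def2-SVP (with p functions on hydrogen) in a conductor-like polarizable continuum model of acetonitrile wherever nothing else is named, with each barrier counted from the separated molecules; the geometries were optimised in that medium too. The balance between the two sides of the step is a reaction energy of -8.8 kcal/mol in electronic energy between the separate, relaxed molecules of the two sides at ωB97M-V/def2-TZVP//B3LYP-D3(BJ)/ma-def2-SVP (with p functions on hydrogen) in a conductor-like polarizable continuum model of acetonitrile. And the height of the pass between them? The calculation arrives at a barrier in electronic energy above the separated molecules at ωB97M-V/def2-TZVP//B3LYP-D3(BJ)/ma-def2-SVP (with p functions on hydrogen) in a conductor-like polarizable continuum model of acetonitrile that comes to 16.5 kcal/mol. The blind forecast of 17.0 kcal/mol for the barrier in electronic energy above the separated molecules at ωB97M-V/def2-TZVP//B3LYP-D3(BJ)/ma-def2-SVP (with p functions on hydrogen) in a conductor-like polarizable continuum model of acetonitrile lies 0.5 kcal/mol over the calculated value and counts as a hit.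

Is the point at the top a true saddle point? The optimised structure has a single imaginary frequency of 196i cm-1. The path has a single stage.

Take the new bond between sulfur and carbon. The path ends with S1-C4 measuring 1.86 Å at the product end of the path, and the saddle point has S1-C4 measuring 2.76 Å at the transition state. The forecast of 2.35 Å for S1-C4 is 0.41 Å shorter than the calculated value.

The other bond to ask about is the one to bromine. The path opens with C4-Br2 measuring 2.03 Å at the reactant end of the path, and the saddle point has C4-Br2 measuring 2.63 Å at the transition state. The forecast of 2.45 Å for C4-Br2 is 0.18 Å shorter than the calculated value.

Lengths alone leave open how far each bond has come, so a measure of bonding is needed. By bond order is meant the Wiberg bond order in the IAO basis, by charge the IAO charge, at B3LYP-D3(BJ)/ma-def2-SVP (with p functions on hydrogen). How much charge has crossed between the partners by the top of the pass? Partner A has given up 0.22 e of charge at the transition state, and partner B has taken up 0.22 e of charge at the transition state. What do the bonds themselves carry there? The saddle point has a bond order of 0.22 for S1-C4 at the transition state and a bond order of 0.36 for C4-Br2. Counted as progress, S1-C4 has made 24% of its change in bond order, and C4-Br2 has made 60% of its change in bond order. The two forming and breaking bonds have made 42% of their change in bond order on average. The blind forecast that the transition state would be central holds: the saddle point is central.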